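The forecaster thought at once of a cumulene inserting into an unactivated carbon-hydrogen bond. The drawn change is `C[CH3:8].N=[C:2]=[N+:3]=[CH-:7]>>[H]/N=[CH:2]\[N:3]=[CH:7]/[CH2:8]C`. C8-H8 breaks, C2-H8 forms and C8-C7 forms. For naming the molecules, partner A is `[CH-:7]=[N+:3]=[C:2]=N`, which bears C2, N3 and C7, and partner B is `C[CH3:8]`, which bears H8 and C8.

How high should the barrier be? The forecaster reasoned that the ethane bond to hydrogen is strong and nonpolar. It reasoned that nothing next to C8 would stabilise a charge there. The forecaster thought the cumulene reactive enough to keep the cost from being enormous, but it expected the insertion to cost a great deal all the same.

Where should the hydrogen stand? The forecaster argued that a light atom in transfer should sit roughly midway between its two carbons, and it guessed the length of C2-H8 on those lines.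

What of the carbon-carbon contact? The forecaster expected that bond to be long at the saddle point. It reasoned that C8 would only just be giving up its hydrogen while C7 approaches.

How should the transition state look as a whole? The forecaster pictured a hydrogen roughly midway and a carbon-carbon bond still mostly unformed, so it judged that the saddle point would be neither clearly early nor clearly late. Its guess was central.

Now to the optimised saddle point, hydrogen at the start. The structure shows a C2-H8 distance of 1.33 Å at the transition state, beside a C8-H8 distance of 1.39 Å. On that new bond to hydrogen, the forecast of 1.45 Å for C2-H8 was 0.12 Å too long, which counts as a hit.

The motion at the saddle point is told by a single imaginary frequency of 1177i cm-1. Within that mode, C8-H8 makes up 54% of the stretching of the three forming and breaking bonds in the imaginary mode, and C2-H8 makes up 46% of the stretching of the three forming and breaking bonds in the imaginary mode.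

The carbon-carbon contact is the next question. The calculation finds a C8-C7 distance of 2.60 Å at the transition state, against a C8-C7 distance of 1.51 Å at the product end of the path. The blind forecast of 2.25 Å for C8-C7 at the transition state was 0.35 Å too short.

For the energy a convention is needed: what follows is electronic energy at M06-2X/def2-TZVP on geometries from B3LYP-D3(BJ)/def2-SVP in the gas phase wherever nothing else is named, with each barrier counted from the separated molecules. At the level of the geometry itself the climb comes out as a 26.8 kcal/mol barrier in electronic energy above the separated molecules at B3LYP-D3(BJ)/def2-SVP in the gas phase. Split into its parts, the 28.2 kcal/mol of electronic energy to distort partner A, the 24.9 kcal/mol of electronic energy to distort partner B and the electronic interaction energy of -26.3 kcal/mol between them add up to the barrier of 26.8 kcal/mol in electronic energy above the separated molecules at B3LYP-D3(BJ)/def2-SVP in the gas phase. The refined energy amounts to a 32.7 kcal/mol barrier in electronic energy above the separated molecules at M06-2X/def2-TZVP//B3LYP-D3(BJ)/def2-SVP in the gas phase. Concerning this height, the blind forecast of 48.0 kcal/mol for the barrier in electronic energy above the separated molecules at M06-2X/def2-TZVP//B3LYP-D3(BJ)/def2-SVP in the gas phase was 15.3 kcal/mol too high.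

How far have the bonds come at the top? A word on terms: by bond order is meant the Wiberg bond order in the IAO basis, by charge the IAO charge, at B3LYP-D3(BJ)/def2-SVP. For the bond that is given up, C8-H8 stands at 51% of its change in bond order at the transition state. For the two new ones, C2-H8 stands at 52% of its change in bond order, while C8-C7 stands at 30% of its change in bond order. Over all of them, the three forming and breaking bonds have made 44% of their change in bond order on average. As to the place of the saddle point on the path, the blind forecast that the transition state would be central holds: the transition state is central.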